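In `CC[C@@H:6](C(C)C)[C:8](=O)[N:1]=[N+:2]=[N-:9]>>CC[C@@H:6](C(C)C)[N:1]=[C:8]=O.[N:2]#[N:9]`, one bond has to be made, C6-N1, and two have to be broken, C6-C8 and N1-N2. Two further bonds change their order: C8-N1 rises to a double bond, and N2-N9 rises to a triple bond. The reactant is an acyl azide. C6 is a stereocentre that carries a hydrogen, an ethyl group, an isopropyl group and the carbonyl carbon C8. C8 bears a double-bonded oxygen and a single bond to N1. The azide chain runs N1, N2, N9, with a formal positive charge on N2 and a formal negative charge on N9. Reading the two sides against each other, atom by atom, gives the change at each centre. C6 keeps its hydrogen, ethyl and isopropyl substituents and exchanges C8 for N1 as its fourth neighbour. N1 exchanges N2 for C6 and keeps C8. C8 keeps the oxygen and N1 and is left with two neighbours, joined to both by double bonds, so the product `CC[C@H:6]([N:1]=[C:8]=O)C(C)C` is an isocyanate. N2 and N9 leave as the neutral molecule `N#N`, with no formal charge on either atom, and the drawn isocyanate carries none either. The alkyl group therefore travels as one unit from C8 to its neighbour N1, and dinitrogen departs from N1 in the same step. As drawn, N1 takes the place of C8 at C6, so the stereocentre keeps its arrangement of substituents. The path treated here has one saddle point between the reactant end and the products, and the question it poses is how high that saddle point stands.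

No structure was relaxed in a solvent: each number there rests on single points at the gas-phase geometries and is set against the gas phase; energies are electronic, at B3LYP-D3(BJ)/def2-SVP, the barrier counted from the minimum at the reactant end of the path; 0.5 kcal/mol or less counts as about the same. The calculation gives this step a barrier of 33.3 kcal/mol in the gas phase. With the conductor-like model, acetonitrile lowers the barrier by 1.3 kcal/mol; toluene lowers it by 0.7 kcal/mol. With SMD, acetonitrile lowers the barrier by 0.7 kcal/mol; toluene lowers it by 0.2 kcal/mol: the second counts as about the same as in the gas phase. For acetonitrile SMD leaves the barrier 0.6 kcal/mol above the conductor-like model's, the larger of the two gaps between the models. The charges are IAO charges. The labelled atoms are C6, the stereocentre; C8, the carbonyl carbon; and N1, N2 and N9, the azide chain: at them C6-N1 forms, C6-C8 and N1-N2 break, C8-N1 rises to a double bond and N2-N9 rises to a triple bond. The labelled atoms bear 0.43 e less charge, whatever its sign, at the transition state than at the reactant end of the path. Of every 100 steps computed alike whose labelled atoms bear over 0.10 e less charge, signs aside, at the transition state, acetonitrile in the conductor-like model lowers the barrier in 31, leaves it about the same in 38 and raises it in 31: this step is one of the 31 with the lower barrier; in SMD acetonitrile lowers this step's barrier. With the geometries unchanged, a better level, ωB97M-V/def2-TZVP, gives this step a gas-phase barrier of 25.5 kcal/mol.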